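Start at the reactant end of the path, where every bond is still as drawn and the molecule is the sulfoxide `C=C(C[S@@](C)=O)C(C)C`. The whole step, with its labels on the reacting atoms: `CC(C)[C:9](=[CH2:8])[CH2:3][S@@:6](C)=[O:7]>>CC(C)[C:9]([CH2:8][O:7][S:6]C)=[CH2:3]`. The step drawn here, read from left to right, is a [2,3]-sigmatropic rearrangement of an allylic sulfoxide or selenoxide (the Mislow-Evans type).

Walk along the reactant. C9 is an alkene carbon with three carbon neighbours: the terminal methylene C8, held by the double bond; the methylene C3, held by a single bond; and the central carbon of an isopropyl group. C3 carries S6. S6 is the sulfoxide sulfur, with its double bond to O7, a methyl group and C3 around it, and it is drawn as a stereocentre with a defined configuration. So the reacting atoms run in a chain: O7, S6, C3, C9, C8, with the oxygen at one end and the methylene end of the alkene at the other.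

Now the changes. C8-O7 forms: this new bond joins the oxygen to the alkene's methylene end. C3-S6 breaks: the sulfur comes away from the carbon that held it in the reactant. One bond forms and one breaks. The other three bonds on the list change order in the same step. C9-C3 rises to a double bond. C8-C9 drops to a single bond. S6-O7 drops to a single bond.

The product is `[CH2:3]=[C:9]([CH2:8][O:7][S:6]C)C(C)C`, a sulfenate ester. Its chain runs from C8 through O7 to S6, and the sulfur keeps its methyl group and has two neighbours, with no stereo mark drawn. The alkene has shifted by one position: C3 is now the terminal methylene, and C8 is the methylene that bears the oxygen.

What sits on the reacting atoms? C3 and C8 are both plain methylene carbons, each with two hydrogens. C9 is the one carbon of the three with a substituent, the isopropyl group, and it stands in the middle of the allyl unit. S6 carries the methyl group. At the saddle point the reacting atoms C3, S6, O7, C8 and C9 form a ring of five atoms.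

At B3LYP-D3(BJ)/def2-SVP in the gas phase: electronic energies, counted from the minimum at the reactant end of the path; a bond's progress is the share made of its change in Wiberg bond order between the path's two ends. This step's barrier is 13.4 kcal/mol and its reaction energy -9.7 kcal/mol. At the saddle point C8-O7 measures 2.10 Å (bond order 0.35) and C3-S6 measures 2.50 Å (bond order 0.34). 47%: so far, on the mean, the two forming and breaking bonds have come at the saddle point; over 43 steps of the class, computed alike, the median is 45%, and the middle eight tenths run from 39% to 48%: this step lies at the upper edge of that span, within a point of its end. These steps split at their median reaction energy, -10.6 kcal/mol: the more downhill half has its saddle points at a median of 42%, the other half at 47%: in this class the bonds have come less far at the saddle points of the more downhill steps; this step is of the less downhill half. Over 116 classes computed alike the classes' saddle points lie at a median of 27% in the most downhill third of the classes, by their median reaction energies (-107.7 kcal/mol to -31.9 kcal/mol), of 40% in the middle third and of 51% in the third at the uphill end (-6.0 kcal/mol to +37.8 kcal/mol); this step's class, at -10.6 kcal/mol, stands in the middle third; for related steps textbooks know this direction, the more downhill the earlier the saddle point, as the Hammond postulate. A next step of this step's class has 6 points to allow for around the class's median: eight of ten or more of its steps keep within that; less far the more downhill that next step is. Oxidised sulfur needs a larger basis than def2-SVP. On the same geometries the more reliable ωB97M-V/def2-TZVP gives this step a barrier of 27.7 kcal/mol and a reaction energy of +2.1 kcal/mol. In electronic energy the step is therefore uphill, not downhill. At ωB97M-V/def2-TZVP the median reaction energy for this step's class would be about -2 kcal/mol in place of -10.6 kcal/mol. By experiment, the equilibrium between an allylic sulfoxide and its sulfenate usually lies on the side of the sulfoxide.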